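`COC(=O)c1ccc([C@@H:9]2[CH:7]=[CH:6][CH2:1][S@:5](=O)[O:8]2)cc1`

What sits on the reacting atoms? The six-membered ring of the reactant runs through C9, O8, S5, C1, C6 and C7. C9 bears one hydrogen and a benzene ring with an ester group in the para position, and it is bonded to O8. C1 is a methylene group next to S5, and S5 carries a second oxygen outside the ring. Drawn in full, with the reacting atoms labelled, the step is `COC(=O)c1ccc([C@@H:9]2[CH:7]=[CH:6][CH2:1][S@:5](=O)[O:8]2)cc1>>COC(=O)c1ccc(/[CH:9]=[CH:7]\[CH:6]=[CH2:1])cc1.O=[S:5]=[O:8]`. The step drawn here, read from left to right, is a retro-hetero-Diels-Alder loss of sulfur dioxide from a sultine to a diene.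

What must change? C1-S5 breaks and C9-O8 breaks. C6-C7 drops to a single bond, while C1-C6, C7-C9 and S5-O8 each rise to a double bond.

How high should the climb be? The forecaster reasoned that the aryl ring on C9 would give only weak help, because the ester would draw electrons away. It expected conjugation of the new C7-C9 double bond with the ring to lower the barrier somewhat. And where should the step end? The forecaster reasoned that the gain of a conjugated aryl diene would only partly offset the loss of two single bonds. It argued that the cis aryl group would cost the diene energy, and it expected the products to end above the reactant in electronic energy.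

Any figure needs its convention: the level is ωB97M-V/def2-TZVP//B3LYP-D3(BJ)/def2-SVP in the gas phase and the energies are given in electronic energy, unless something else is named; a barrier is counted from the reactant at its lowest located minimum. This step's numbers are for its exo transition state. For the height of the saddle point, the calculation gives a barrier of 27.1 kcal/mol in electronic energy above the reactant at its lowest located minimum at ωB97M-V/def2-TZVP//B3LYP-D3(BJ)/def2-SVP in the gas phase. The blind forecast of 27.0 kcal/mol for the barrier in electronic energy above the reactant at its lowest located minimum at ωB97M-V/def2-TZVP//B3LYP-D3(BJ)/def2-SVP in the gas phase was 0.1 kcal/mol too low, which counts as a hit.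

Is that one figure the whole answer? With zero-point energy the saddle point stands at a barrier of 25.4 kcal/mol in electronic energy with zero-point energy above the reactant at its lowest located minimum at ωB97M-V/def2-TZVP//B3LYP-D3(BJ)/def2-SVP in the gas phase. Enthalpy brings a barrier of 25.5 kcal/mol in enthalpy above the reactant at its lowest located minimum at ωB97M-V/def2-TZVP//B3LYP-D3(BJ)/def2-SVP in the gas phase. Free energy brings a barrier of 25.4 kcal/mol in free energy (harmonic, 1 atm) above the reactant at its lowest located minimum at ωB97M-V/def2-TZVP//B3LYP-D3(BJ)/def2-SVP in the gas phase. What does the standard state do? The computed figure there is a barrier of 25.4 kcal/mol in free energy (harmonic, 1 M) above the reactant at its lowest located minimum at ωB97M-V/def2-TZVP//B3LYP-D3(BJ)/def2-SVP in the gas phase.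

The soft vibrations still need a closer look. The treatment of low modes after Grimme gives each vibration an entropy between that of a harmonic oscillator and that of a free rotor, closer to the rotor the softer the vibration, while zero-point energy and enthalpy stay harmonic. That treatment yields a barrier of 25.3 kcal/mol in free energy (low modes after Grimme, 1 atm) above the reactant at its lowest located minimum at ωB97M-V/def2-TZVP//B3LYP-D3(BJ)/def2-SVP in the gas phase. Its counterpart at the other standard state is a barrier of 25.3 kcal/mol in free energy (low modes after Grimme, 1 M) above the reactant at its lowest located minimum at ωB97M-V/def2-TZVP//B3LYP-D3(BJ)/def2-SVP in the gas phase. The same question can be put at the level of the geometries: going from electronic energy to free energy (harmonic, 1 atm) at B3LYP-D3(BJ)/def2-SVP in the gas phase lowers the barrier, counted from the reactant at its lowest located minimum, by 1.7 kcal/mol.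

What do other levels give on unchanged structures? On the geometries optimised at B3LYP-D3(BJ)/def2-SVP, the saddle point's and those of the minima on both sides, the barrier in electronic energy above the reactant at its lowest located minimum in the gas phase comes to 20.7 kcal/mol at B3LYP-D3(BJ)/def2-SVP, 21.6 kcal/mol at B3LYP/6-31G(d), 22.9 kcal/mol at PBE0-D3(BJ)/def2-TZVP, 29.6 kcal/mol at ωB97X-D/def2-SVP and 27.1 kcal/mol at ωB97M-V/def2-TZVP. Take the level of the geometries as the reference: going from B3LYP-D3(BJ)/def2-SVP to B3LYP/6-31G(d)//B3LYP-D3(BJ)/def2-SVP, in electronic energy in the gas phase, moves the barrier, counted from the reactant at its lowest located minimum, by 0.8 kcal/mol, which counts as about the same. Next, going from B3LYP-D3(BJ)/def2-SVP to PBE0-D3(BJ)/def2-TZVP//B3LYP-D3(BJ)/def2-SVP, in electronic energy in the gas phase, raises the barrier, counted from the reactant at its lowest located minimum, by 2.1 kcal/mol. Finally, going from B3LYP-D3(BJ)/def2-SVP to ωB97X-D/def2-SVP//B3LYP-D3(BJ)/def2-SVP, in electronic energy in the gas phase, raises the barrier, counted from the reactant at its lowest located minimum, by 8.9 kcal/mol.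

Where does the step lead? The path ends with a 5.6 kcal/mol reaction energy in electronic energy between the minima at the two ends of the path at B3LYP-D3(BJ)/def2-SVP in the gas phase. Its two minima show a 3.7 kcal/mol reaction energy in electronic energy between the minima at the two ends of the path at ωB97M-V/def2-TZVP//B3LYP-D3(BJ)/def2-SVP in the gas phase. The separated sides show a 7.3 kcal/mol reaction energy in electronic energy between the separate, relaxed molecules of the two sides at ωB97M-V/def2-TZVP//B3LYP-D3(BJ)/def2-SVP in the gas phase. The blind forecast of 8.0 kcal/mol for the reaction energy in electronic energy between the separate, relaxed molecules of the two sides at ωB97M-V/def2-TZVP//B3LYP-D3(BJ)/def2-SVP in the gas phase was 0.7 kcal/mol too high, which counts as a hit.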